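The question is how high the barrier of the step below comes out, and how far that number differs from one level of theory to another.

The groups on the reacting atoms can be read straight from the drawing: `O=[C:5]1[CH2:1][C@:7](c2ccc(Br)cc2)(C(F)(F)F)[O:2]1>>O=[C:5]=[O:2].FC(F)(F)[C:7](c1ccc(Br)cc1)=[CH2:1]`. The reactant is a four-membered ring of three carbons and one oxygen. C7 carries a bromophenyl group and a trifluoromethyl group, and it is bonded to O2 and to the methylene carbon C1. C5 is the carbonyl carbon, bonded to C1 and O2 and bearing an oxygen outside the ring. Two bonds of the ring break, C1-C5 and C7-O2. On the product side, C1-C7 rises to a double bond in the alkene, where C7 still carries both of its groups, and O2-C5 rises to a double bond in the small molecule. The step drawn here, read from left to right, is a loss of carbon dioxide from a beta-lactone ([2+2] cycloreversion to an alkene).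

The saddle point and the minima on both sides were optimised at B3LYP-D3(BJ)/def2-SVP, in the gas phase. Every other level used here is a single point on those geometries. Two matters are open. How high is the barrier at each level? And how far does each of the other levels differ from the geometry's own? Throughout, energies are given in electronic energy at B3LYP-D3(BJ)/def2-SVP in the gas phase, unless something else is named, and a barrier is counted from the reactant at its lowest located minimum.

The shifts come before the barriers themselves. The first level to take carries the name of the same functional, on another basis set. In the calculation, going from B3LYP-D3(BJ)/def2-SVP to B3LYP/6-31G(d)//B3LYP-D3(BJ)/def2-SVP, in electronic energy in the gas phase, moves the barrier, counted from the reactant at its lowest located minimum, by 0.2 kcal/mol, which counts as about the same (this shift includes the effect of dropping the dispersion correction). The second level has another functional, on the basis set of the geometry's own level. For this one, going from B3LYP-D3(BJ)/def2-SVP to PBE0-D3(BJ)/def2-SVP//B3LYP-D3(BJ)/def2-SVP, in electronic energy in the gas phase, raises the barrier, counted from the reactant at its lowest located minimum, by 5.5 kcal/mol. The remaining two levels share a basis set of their own, and each has a functional of its own. Taking the first of this pair, going from B3LYP-D3(BJ)/def2-SVP to M06-2X/def2-TZVP//B3LYP-D3(BJ)/def2-SVP, in electronic energy in the gas phase, raises the barrier, counted from the reactant at its lowest located minimum, by 8.2 kcal/mol. For the last of them, going from B3LYP-D3(BJ)/def2-SVP to ωB97X-D/def2-TZVP//B3LYP-D3(BJ)/def2-SVP, in electronic energy in the gas phase, raises the barrier, counted from the reactant at its lowest located minimum, by 6.4 kcal/mol.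

Now the barriers, in the same order. The shifts start from a 38.0 kcal/mol barrier in electronic energy above the reactant at its lowest located minimum at B3LYP-D3(BJ)/def2-SVP in the gas phase. The first single point yields a 37.8 kcal/mol barrier in electronic energy above the reactant at its lowest located minimum at B3LYP/6-31G(d)//B3LYP-D3(BJ)/def2-SVP in the gas phase. The second returns a 43.4 kcal/mol barrier in electronic energy above the reactant at its lowest located minimum at PBE0-D3(BJ)/def2-SVP//B3LYP-D3(BJ)/def2-SVP in the gas phase. The third gives a 46.1 kcal/mol barrier in electronic energy above the reactant at its lowest located minimum at M06-2X/def2-TZVP//B3LYP-D3(BJ)/def2-SVP in the gas phase. The fourth gives a 44.4 kcal/mol barrier in electronic energy above the reactant at its lowest located minimum at ωB97X-D/def2-TZVP//B3LYP-D3(BJ)/def2-SVP in the gas phase.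

What separates the two sides of the step, the reactant on one and the two product molecules on the other? The calculation starts here from a -10.3 kcal/mol reaction energy in electronic energy between the separate, relaxed molecules of the two sides at B3LYP-D3(BJ)/def2-SVP in the gas phase. The single points, taken in the same order, begin with a -13.3 kcal/mol reaction energy in electronic energy between the separate, relaxed molecules of the two sides at B3LYP/6-31G(d)//B3LYP-D3(BJ)/def2-SVP in the gas phase. The second of them stands at a -3.3 kcal/mol reaction energy in electronic energy between the separate, relaxed molecules of the two sides at PBE0-D3(BJ)/def2-SVP//B3LYP-D3(BJ)/def2-SVP in the gas phase. The third comes with a -11.2 kcal/mol reaction energy in electronic energy between the separate, relaxed molecules of the two sides at M06-2X/def2-TZVP//B3LYP-D3(BJ)/def2-SVP in the gas phase. The fourth comes with a -11.5 kcal/mol reaction energy in electronic energy between the separate, relaxed molecules of the two sides at ωB97X-D/def2-TZVP//B3LYP-D3(BJ)/def2-SVP in the gas phase.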